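`F[C:9]F.F[C:7]1=[CH:3]CCCC1>>F[C:9]1(F)[C@:7]2(F)CCCC[C@H:3]12`

`F[C:9]F.FC(F)[C:7]1=[CH:3]CCCC1>>FC(F)[C@:7]12CCCC[C@H:3]1[C:9]2(F)F`

Taken from left to right as drawn, each of the two reactions is an addition of a singlet carbene to an alkene (cyclopropanation).

The two structures differ in one group: on C7, the fluoro member carries a fluorine atom and the difluoromethyl member a difluoromethyl group, bound to C7 through the group's own carbon, which bears two fluorine atoms and one hydrogen atom. In both members the left-hand side consists of two separate molecules. One is a carbene, whose carbon C9 bears two fluorine atoms. The other is a six-membered carbocycle with a double bond C7-C3, in which C3 bears one hydrogen atom. The right-hand side of each reaction is a single bicyclic molecule, in which a three-membered ring of C9, C7 and C3 shares the C7-C3 edge with the six-membered ring. Two bonds stand on the right-hand side that the left-hand side lacks: C9-C7 forms and C9-C3 forms. C7-C3 drops to a single bond, and no connection between two atoms is gone. The changed group is attached directly to C7 on both sides, so it sits on one of the atoms whose bonds change. On the right-hand side, C7 is a corner of the three-membered ring, with C9 and C3 as its neighbours there.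

Lower means further towards the negative; at 1.0 kcal/mol or less apart, two reaction energies are too close to call; for both members the reaction energy is taken between the separate, relaxed molecules of the two sides, right-hand side less left-hand side; the reaction energies compared are electronic ones, from the single level B3LYP-D3(BJ)/def2-SVP; in the solvent model no structure is relaxed again: reactants and products stand as optimised in the gas phase.

The reaction energies in the gas phase are -48.1 kcal/mol (the fluoro member) and -53.7 kcal/mol (the difluoromethyl member): a difference of 5.6 kcal/mol, and the difluoromethyl member lies lower.

For the reaction energy in a conductor-like polarizable continuum model of toluene the calculation returns -48.0 kcal/mol for the fluoro member and -53.3 kcal/mol for the difluoromethyl member: a difference of 5.3 kcal/mol, and the difluoromethyl member lies lower.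

Run the difluoromethyl member's reaction forwards and the fluoro member's backwards, on paper: the energy of that exchange is the difluoromethyl member's reaction energy less the fluoro member's.

As the medium changes, the fluoro member's reaction energy shifts by +0.1 kcal/mol, the difluoromethyl member's by +0.4 kcal/mol: the difference goes from -5.6 kcal/mol to -5.3 kcal/mol, a change of 0.3 kcal/mol.

Within the class (108 counted pairs from 79 reactions), signs aside, the median is 0.3 kcal/mol for a reaction energy's shift and 0.1 kcal/mol for a difference's change, and 0.3 kcal/mol bounds the change in eight pairs out of ten; a lower member can be named in the gas phase in 67 pairs: in the conductor-like model of toluene the same member is lower in 66, the other in none, and the call is too close in 1; the pairs counted for the class include this pair.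

Given a further pair from this class, no correction is applied: the difference in the gas phase is taken over in the conductor-like model of toluene, and eight times out of ten that misses by 0.3 kcal/mol or less; the lower member stays the lower in 66 of 67 pairs that can be ranked; single reaction energies are shifted at least twice as much, 0.3 kcal/mol against 0.1 kcal/mol in the median; the counts compare one setting with the other and give no verdict on the continuum model.

Carried over unchanged, this pair's difference would be off by 0.3 kcal/mol, within the 0.3 kcal/mol allowed; in the gas phase as in the conductor-like model of toluene, the lower reaction energy belongs to the difluoromethyl member.

How often such an estimate holds was counted on some computed cases of the class; for further cases it may hold less often.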